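Two bonds have to change in `C[C:9]#[N+:2][CH-:4][C:6](CC#N)=[C:7](C)[CH3:10]>>C/[CH:9]=[N:2]/[CH:4]=[C:6](/CC#N)[C:7](C)=[CH2:10]`: H10-C10 and H10-C9. H10-C10 breaks and H10-C9 forms. As drawn, from left to right, this step is a [1,6] shift of hydrogen from a methyl group, cis to the dipole on the far carbon of the vinyl group, to the nitrile carbon of a C-vinyl nitrile ylide, giving a 2-azatriene.

What do the structures say about the atoms involved? H10 starts on C10, a methyl carbon attached to C7. C7 carries a second methyl group and is doubly bonded to C6, which bears a cyanomethyl group and is joined to C4. C4 is attached to N2, and C9, the nitrile carbon at the other end of the dipole, carries a methyl group of its own. The drawing also demands changes along the chain: C10-C7 rises to a double bond, C7-C6 drops to a single bond, C6-C4 rises to a double bond, and N2-C9 drops from a triple to a double bond.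

The two end points are plain enough, with an H10-C10 distance of 1.11 Å at the reactant end of the path and an H10-C9 distance of 1.11 Å at the product end of the path. But where is H10 at the saddle point, a structure with a single imaginary frequency of 991i cm-1? The optimised geometry has lengths of 1.45 Å for H10-C9 and 1.29 Å for H10-C10 at the transition state. Distances between different pairs of atoms leave a further question open: how far has each bond really come? Here, by bond order is meant the Wiberg bond order in the IAO basis, by charge the IAO charge, at B3LYP-D3(BJ)/def2-SVP. The calculation assigns a bond order of 0.37 for H10-C9 at the transition state and a bond order of 0.55 for H10-C10. In terms of progress, H10-C9 stands at 40% of its change in bond order, and H10-C10 stands at 41% of its change in bond order. H10-C10 and H10-C9 are about equally far along at the transition state.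

What about the chain between the two carbons? It carries a bond order of 1.25 for C10-C7 at the transition state, a bond order of 1.29 for C6-C4 and a bond order of 1.48 for C7-C6. And what charge does the migrating atom hold? H10 has 0.13 e on H10 at the reactant end of the path and 0.12 e on H10 at the transition state.

Where does this saddle point lie on the path? In the calculation, the transition state is central, and the path runs in one stage.

That leaves the energies, and their convention needs stating: unless something else is named, barriers are counted from the minimum at the reactant end of the path and given in free energy (low modes after Grimme, 1 M), in the gas phase, at PBE0-D3(BJ)/def2-TZVP//B3LYP-D3(BJ)/def2-SVP. How high is the climb? It comes out as an 8.1 kcal/mol barrier above the minimum at the reactant end of the path, in free energy (low modes after Grimme, 1 M) at PBE0-D3(BJ)/def2-TZVP//B3LYP-D3(BJ)/def2-SVP in the gas phase. And where does the step end? The calculation places the product at a reaction energy of -20.2 kcal/mol between the minima at the two ends of the path, in free energy (low modes after Grimme, 1 M) at PBE0-D3(BJ)/def2-TZVP//B3LYP-D3(BJ)/def2-SVP in the gas phase.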